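`[CH2:5]=[CH:9][CH:6]=[CH2:1].C[N:4]=[O:8]>>C[N:4]1[CH2:5][CH:9]=[CH:6][CH2:1][O:8]1`

`N#C/[CH:5]=[CH:9]/[CH:6]=[CH2:1].C[N:4]=[O:8]>>C[N:4]1[C@H:5](C#N)[CH:9]=[CH:6][CH2:1][O:8]1`

As drawn, from left to right, either reaction is a hetero-Diels-Alder reaction of a diene with a heterodienophile.

One substituent separates the two: C5 carries a hydrogen in the hydrogen member and a cyano group in its place in the cyano member. The diene of the hydrogen member is butadiene, the four-carbon chain C5, C9, C6, C1, with double bonds at C5-C9 and C6-C1. The cyano member has that chain too, with the cyano group on its end carbon C5. The partner in both is nitrosomethane: a methyl group on N4, and a double bond N4-O8. Two bonds form, C5-N4 and C1-O8, and none breaks. C5-C9, C6-C1 and N4-O8 each drop to a single bond, and C9-C6 rises to a double bond. Note for later: the cyano group sits directly on C5, an atom that gains a bond. Each product is a six-membered ring running N4, C5, C9, C6, C1, O8; in the cyano member's product, C5 bears the cyano group and is drawn as a stereocentre.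

The level and the medium stay the same throughout: B3LYP-D3(BJ)/def2-SVP, in the gas phase; a gap is called only where it is larger than 1.0 kcal/mol; both members' barriers are counted from the separated molecules; no structure is optimised anew for the other kind of energy: geometries and harmonic frequencies are those of B3LYP-D3(BJ)/def2-SVP; the free energies are for 298.15 K, each molecule taken as an ideal gas at 1 atm; from two separated molecules a barrier in free energy also counts the free motion that is lost when the two move as one at the saddle point, which the electronic energy leaves out.

In electronic energy the calculation gives 4.5 kcal/mol for the hydrogen member and 7.4 kcal/mol for the cyano member, a gap of 2.9 kcal/mol with the hydrogen member as the lower.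

The hydrogen member comes to a barrier of 19.3 kcal/mol in free energy, the cyano member to one of 22.8 kcal/mol; the hydrogen member's is the lower by 3.5 kcal/mol.

Going from electronic energy to free energy, the barrier of the hydrogen member moves by +14.8 kcal/mol, that of the cyano member by +15.4 kcal/mol; the gap, the cyano member's barrier less the hydrogen member's, goes from +2.9 kcal/mol to +3.5 kcal/mol: a move of 0.6 kcal/mol.

Taking the counted pairs of the class together, 509 pairs of 516 reactions, a barrier's move has a median size of 15.2 kcal/mol, a gap's move one of 0.4 kcal/mol, and eight of ten gaps move by no more than 0.7 kcal/mol; where the gap is called in electronic energy, in 357 pairs, the order holds in free energy in 325, turns in none and is too close to call in 32; this pair is one of those counted.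

If a further pair of this class is in question, carry the gap over from electronic energy to free energy unchanged and allow 0.7 kcal/mol, which covers eight cases of ten; the barriers themselves move at least twice as far: 15.2 kcal/mol in the median against 0.4 kcal/mol; how true the harmonic treatment is lies outside these numbers.

With 0.6 kcal/mol, the move of this pair's gap lies within the allowance of 0.7 kcal/mol; the hydrogen member has the lower barrier in electronic energy and in free energy alike: the order holds.

How often such an estimate holds was counted on some computed cases of the class; for further cases it may hold less often.

Outside that comparison, on the same geometries, the more reliable ωB97M-V/def2-TZVP gives electronic barriers of 13.8 kcal/mol for the hydrogen member and 16.6 kcal/mol for the cyano member.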